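A: What happens in `O=[S:5]1(=O)[CH2:9][CH:1]=[CH:2][C@@H:7]1C1CCC1>>O=[S:5]=O.C1CC(/[CH:7]=[CH:2]\[CH:1]=[CH2:9])C1`, and how high is its barrier?

B: Take the left side slowly, beginning with what sits on the ring. The ring has five members: S5, C9, C1, C2 and C7. S5 bears two doubly bonded oxygens, which makes the compound a cyclic sulfone. C9 is a methylene end bonded to sulfur and carries two hydrogens. C7 is the other carbon bonded to sulfur; it carries one hydrogen and a cyclobutyl group, and it is a stereocentre as drawn. C1 and C2 lie between those two carbons, joined by the only double bond of the ring, and each carries one hydrogen. So the two carbons on sulfur differ: C7 bears the substituent and C9 bears hydrogens alone.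

Now go to the right side. Sulfur has left with both its oxygens as `O=[S:5]=O`. The four carbons stay behind as an open chain, `[CH2:9]=[CH:1]/[CH:2]=[CH:7]\C1CCC1`, and the cyclobutyl group is still on C7. Compare the two sides bond by bond. C9-S5 and C7-S5 both break, and no new bond forms between separate atoms. C9-C1 rises to a double bond, C2-C7 rises to a double bond, and C1-C2 drops to a single bond. The chain is drawn with the cyclobutyl group and C1 cis across C2-C7, and C7 is no longer a stereocentre. The one small ring that remains is the cyclobutyl ring, which plays no part in the bond changes. That is all the structures tell us, and the height of the barrier has to come from the calculation.

No structure was relaxed in a solvent: each number there rests on single points at the gas-phase geometries and is set against the gas phase; energies are electronic, at B3LYP-D3(BJ)/def2-SVP, the barrier counted from the minimum at the reactant end of the path; 0.5 kcal/mol or less counts as about the same. For this loss of the sulfur-bearing fragment, the calculation finds a barrier of 22.9 kcal/mol in the gas phase. S5 leaves the ring in this step together with both its oxygens. The conductor-like model raises the barrier by 1.2 kcal/mol in acetonitrile and raises it by 0.7 kcal/mol in toluene. SMD raises the barrier by 0.9 kcal/mol in acetonitrile and raises it by 0.4 kcal/mol in toluene: the second counts as about the same as in the gas phase. The conductor-like model and SMD lie within 0.5 kcal/mol of each other in the barrier, for each solvent. C1 and C2 stay bonded to each other in the chain as drawn. Charges are IAO charges. The labelled atoms are S5, C9, C1, C2 and C7, the atoms of the ring as drawn: C9-S5 and C7-S5 break, C9-C1 and C2-C7 rise to double bonds, and C1-C2 drops to a single bond. The labelled atoms bear 0.63 e less charge, whatever its sign, at the transition state than at the reactant end of the path. Of every 100 steps computed alike whose labelled atoms bear over 0.10 e less charge, signs aside, at the transition state, acetonitrile in the conductor-like model lowers the barrier in 31, leaves it about the same in 36 and raises it in 33: this step is one of the 33 with the higher barrier; in SMD acetonitrile raises this step's barrier. On the same geometries the more reliable ωB97M-V/def2-TZVP gives this step a gas-phase barrier of 37.3 kcal/mol.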